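`[c:8]1(c(NC(=O)C)s[c:2]([C:7]#N)[c:5]1-[c:1]1[c:3]([F:6])cc(F)c[cH:10]1)[C:4]#N`

The part that moves is the single bond C5-C1, which joins a thiophene ring to a benzene ring in `[c:8]1(c(NC(=O)C)s[c:2]([C:7]#N)[c:5]1-[c:1]1[c:3]([F:6])cc(F)c[cH:10]1)[C:4]#N`. No bond forms or breaks: this is the passage of two joined aromatic rings through a common plane. On the thiophene side, C5 lies between C2 and C8, the sulfur atom sits next to C2, and the remaining ring carbon, between sulfur and C8, carries an acetylamino group. On the benzene side, C1 lies between C3 and C10, and the ring position opposite C1 carries another fluorine, well away from the moving part. Structures and energies come from OrbMol v2 (a neural network potential). Next to the axis, C3 bears a fluorine, C10 bears a hydrogen, C2 bears a cyano group and C8 bears a cyano group. Turning about C5-C1 carries the substituents of one ring past those of the other.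

The drawing leaves the shape open. At what angle do the ring planes stand in the resting forms, and what angle do they reach at the top of the path? Which atoms pair off when the rings pass through one plane, and how far apart do the groups on them stay? Does the axis itself respond, and does the angle at C1 open? How much energy does the passage take, and do the start and the end lie level?

Begin with the shape along the path. In the form it leaves the angle between the two ring planes is about 50°, at the transition state 0°, in the form it reaches about 50°. The torsion angle C2-C5-C1-C3 measures 180° in the transition structure. In the flat form C2 lines up with C10, and C8 with C3. Each pair has a cyano group on its thiophene member. At the saddle point, where C2 meets C10, C7···H10 is down to 2.14 Å. Where C8 passes C3, C4···F6 closes to 2.42 Å at the saddle. Now take the framework around the axis. C5-C1 comes to 1.49 Å in the transition state, against 1.47 Å in the form it leaves and 1.47 Å in the form it reaches. The angle C5-C1-C3 reads 125° at the transition state, against 121° in the form it leaves and 121° in the form it reaches. The potential was trained to match ωB97M-V/def2-TZVPD. The energies come last. Numbers mean gas-phase electronic energy, counted from the starting form. The passage crosses a saddle point 8.9 kcal/mol above the start. A single initial conformer underlies the barrier. Start and end are drawn alike. End minus start comes to 0.0 kcal/mol, and the two count as level. Only this passage was computed, not the one that brings C2 past C3.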